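`C[c:9]1[n:7][n:5](-c2cc(F)cc(F)c2)[c:8](=O)[o:3]1>>C[C:9]#[N+:7][N-:5]c1cc(F)cc(F)c1.O=[C:8]=[O:3]`

`C[Si](C)(C)C[n:5]1[n:7][c:9](C)[o:3][c:8]1=O>>C[Si](C)(C)C[N-:5][N+:7]#[C:9]C.O=[C:8]=[O:3]`

The two reactions shown share their class: either one, taken from left to right as drawn, is a loss of carbon dioxide from a 1,3,4-oxadiazol-2(3H)-one to a nitrile imine.

One swap separates the two structures: the group on N5, which is a 3,5-difluorophenyl ring in the 3,5-difluorophenyl member and a (trimethylsilyl)methyl group in the (trimethylsilyl)methyl member. Left-hand side of each reaction: one molecule, built on a five-membered ring of O3, C8, N5, N7 and C9, with a carbonyl oxygen outside the ring on C8. Right-hand side: two molecules, carbon dioxide, which takes C8 and O3, and an open-chain nitrile imine, which takes C9, N7 and N5. The bond changes are identical in both members. Two ring bonds break, C9-O3 and N5-C8, and the five-membered ring is gone on the right. No new bond appears between atoms that were unconnected on the left. C8-O3, single in the ring, rises to a double bond in carbon dioxide. C9-N7, double in the ring, is a triple bond on the right. N7 now carries a formal positive charge and N5 a formal negative one. Now the group itself: on both sides of both reactions it stands directly on N5, an atom that loses its bond to C8. In the 3,5-difluorophenyl member, a ring carbon is bound to N5, and the two fluorines sit meta to that carbon. In the (trimethylsilyl)methyl member, a methylene carbon is bound to N5, and silicon sits two bonds from N5.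

The structures of reactants and products were optimised once, at B3LYP-D3(BJ)/def2-SVP, and their harmonic frequencies come from that level too; both reaction energies are defined alike: the difference between the separate, relaxed molecules of the two sides, with the left-hand side subtracted; neither the level nor the medium changes: each number is a reaction energy at B3LYP-D3(BJ)/def2-SVP in the gas phase; which member has the lower, that is the more negative, reaction energy is said only for differences above 1.0 kcal/mol; free energy is meant at 298.15 K, with each molecule as an ideal gas at 1 atm; two product molecules have more free motion than the one reactant had, and only the free energy counts that gain of entropy.

In electronic energy, 43.6 kcal/mol is computed as the reaction energy of the 3,5-difluorophenyl member, 50.4 kcal/mol as that of the (trimethylsilyl)methyl member; the two differ by 6.8 kcal/mol, with the 3,5-difluorophenyl member the lower.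

For the reaction energy in free energy the calculation returns 27.2 kcal/mol for the 3,5-difluorophenyl member and 34.0 kcal/mol for the (trimethylsilyl)methyl member; the difference comes to 6.8 kcal/mol, and the lower value belongs to the 3,5-difluorophenyl member.

The (trimethylsilyl)methyl member's reaction energy less the 3,5-difluorophenyl member's equals the energy of an exchange on paper, in which the (trimethylsilyl)methyl member's reaction runs forwards and the 3,5-difluorophenyl member's backwards.

As the kind of energy changes, the 3,5-difluorophenyl member's reaction energy shifts by -16.4 kcal/mol, the (trimethylsilyl)methyl member's by -16.4 kcal/mol; the difference is +6.8 kcal/mol both times: unchanged to the tenth.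

For this class the count runs over 86 pairs, which draw on 41 reactions: one reaction energy shifts by 16.4 kcal/mol and a pair's difference by 0.3 kcal/mol (median sizes); in eight pairs out of ten the difference changes by 0.7 kcal/mol at most; a lower member can be named in electronic energy in 49 pairs: in free energy the same member is lower in 44, the other in none, and the call is too close in 5; this pair was itself counted.

For one more pair from the class, the difference in free energy can be put equal to the one in electronic energy, a rule that is off by 0.7 kcal/mol or less eight times out of ten; the lower member stays the lower in 44 of 49 pairs that can be ranked; for a single reaction energy the median shift is 16.4 kcal/mol, two times the difference's 0.3 kcal/mol or more; agreement between the two settings is counted; the accuracy of the harmonic treatment is a separate matter.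

In this pair the difference is the same to the tenth at both settings, within the rule's 0.7 kcal/mol; in electronic energy as in free energy, the lower reaction energy belongs to the 3,5-difluorophenyl member.

How often such an estimate holds was counted on some computed cases of the class; for further cases it may hold less often.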